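`[H]/[N:7]=[C:6](N)/[C:1](C)=[N:2]/N.[NH3:8]`

Six atoms make up the ring at the saddle point: N8, H8, N7, C6, C1 and N2, in that order around it. Now the drawn structures. `[H]/[N:7]=[C:6](N)/[C:1](C)=[N:2]/N` has a chain running N2, C1, C6, N7, with double bonds at N2-C1 and C6-N7; C1 carries a methyl group, C6 an amino group and N2 another amino group. Ammonia, `[NH3:8]`, brings in N8 and H8. N2-N8 forms. N8-H8 breaks and N7-H8 forms. N2-C1 drops to a single bond, C6-N7 drops to a single bond, and C1-C6 rises to a double bond, all in the same step. The product is `CC(=C(N)N)N(N)N`.

Note to self on the geometries: the saddle point and the minima on both sides were optimised at B3LYP-D3(BJ)/def2-SVP, and every other level here is a single point on those geometries. Open questions: how high is this saddle point, and how far apart do the numbers from the different levels lie?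

Convention for these notes: barriers are counted from the separated molecules; unless something else is named they are given in electronic energy, in the gas phase, at B3LYP-D3(BJ)/def2-SVP.

Start with the level that supplied the geometries. The calculation gives a barrier of 48.0 kcal/mol in electronic energy above the separated molecules at B3LYP-D3(BJ)/def2-SVP in the gas phase.

Next, the same basis set with the dispersion term left out. Here the calculation has a barrier of 52.3 kcal/mol in electronic energy above the separated molecules at B3LYP/def2-SVP//B3LYP-D3(BJ)/def2-SVP in the gas phase. At B3LYP-D3(BJ)/def2-SVP, in electronic energy, the D3(BJ) dispersion term lowers the barrier, counted from the separated molecules, by 4.3 kcal/mol.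

Now a change of both functional and basis set, on the same geometries. This single point yields a barrier of 59.2 kcal/mol in electronic energy above the separated molecules at ωB97M-V/def2-TZVP//B3LYP-D3(BJ)/def2-SVP in the gas phase. Going from B3LYP-D3(BJ)/def2-SVP to ωB97M-V/def2-TZVP//B3LYP-D3(BJ)/def2-SVP, in electronic energy in the gas phase, raises the barrier, counted from the separated molecules, by 11.2 kcal/mol.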